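The structure in question is `CSc1c2c(=O)[nH]c(C)[n:7][c:2]2[n:1](-[c:8]2[cH:6]ccc[c:9]2[O:4]C)[n:5]1`. Begin at the far end, with the methyl group on sulfur. The sulfur sits on a carbon of a five-membered ring, and that ring continues through a fusion carbon to C2, then to N1 and N5, which are bonded to each other. A six-membered ring shares the edge between C2 and the other fusion carbon; it carries a carbonyl group, a nitrogen bearing hydrogen, a carbon bearing a methyl group, and N7, which is bonded to C2. From N1 a single bond, N1-C8, leads out to a benzene ring, and this bond is the moving part.

The neural network potential OrbMol v2 produced energies and coordinates. The exam answer follows the benzene ring as it turns against the fused pair of rings, with every bond staying in place. The step is the passage of two linked aromatic rings through one plane. Around N1-C8, N5 is bare, C2 belongs to a fused ring, C6 bears a hydrogen and C9 bears a methoxy group. In the flat form C2 lines up with C6, and N5 with C9.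

The drawing leaves several questions open. How far do the two rings stand from a common plane at each point? What gap remains between the atoms that pass each other? Do the angle and the bond at the axis give way? What does the passage cost, and do the two ends differ in energy?

The twist of one ring against the other reads 0° at the top, against about 75° at the outset and about 70° at the finish. At the top the dihedral angle C2-N1-C8-C9 comes to 180°. Two contacts come next: H6 is the hydrogen on C6, N7 is the ring nitrogen bonded to C2, and O4 is the methoxy oxygen on C9. Where C2 passes C6, N7···H6 closes to 2.11 Å at the top. Where N5 passes C9, N5···O4 closes to 2.57 Å at the top. At the outset the angle C2-N1-C8 is 128°, at the top 130°, at the finish 128°. N1-C8 reads 1.43 Å at the top, against 1.42 Å at the outset and 1.42 Å at the finish.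

The potential imitates ωB97M-V with def2-TZVPD. That completes the geometry, and the energies remain. Barriers count from the starting form, in gas-phase electronic energy. The passage over the top requires a barrier of 6.8 kcal/mol. The path began from a single initial conformer. The end minus the start comes to 0.1 kcal/mol, and the two count as level. A second flat form, C2 beside C9, was left out.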